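The reaction as drawn, `C[SiH:8](C)[C@@H:2]1[CH:1]=[CH:7][CH:6]=[C:3]1CC#N>>C[SiH:8](C)[C@:3]1(CC#N)[CH:2]=[CH:1][CH:7]=[CH:6]1`, starts from a substituted cyclopentadiene, a five-membered carbon ring whose two substituents stand on neighbouring ring atoms. C2 is the saturated ring carbon: it carries one hydrogen and the dimethylsilyl group, whose silicon, Si8, bears its own hydrogen and two methyl groups. C3, bonded directly to C2, is a doubly bonded ring carbon and carries the cyanomethyl group, a methylene joined to the cyano group. The other ring atoms, C1, C7 and C6, each carry one hydrogen.

Setting the two sides against each other, the silyl group is the one group that changes its place. Its silicon leaves C2 and ends on C3, the next ring position, while the cyanomethyl group stays on C3 and the hydrogen stays on C2. Si8-C3 forms and Si8-C2 breaks, so the step is a shift of silicon between adjacent ring carbons, and the ring bond joining those two carbons is single on both sides. The double bonds of the ring are redistributed as well. The product is therefore again a cyclopentadiene, now with C3 as its saturated carbon, bearing both the silyl and the cyanomethyl groups, while C2 is a doubly bonded ring carbon with one hydrogen. The ring stays five-membered, and no atom enters or leaves the molecule: reactant and product are isomers. The drawings leave one question open, namely how high the barrier to this shift stands.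

No structure was relaxed in a solvent: each number there rests on single points at the gas-phase geometries and is set against the gas phase; energies are electronic, at B3LYP-D3(BJ)/def2-SVP, the barrier counted from the minimum at the reactant end of the path; 0.5 kcal/mol or less counts as about the same. The computed shift of the silyl group has a barrier of 14.8 kcal/mol in the gas phase. In the conductor-like model acetonitrile raises the barrier by 1.0 kcal/mol and toluene raises it by 0.5 kcal/mol: the second counts as about the same as in the gas phase. In SMD acetonitrile raises the barrier by 0.8 kcal/mol and toluene raises it by 0.4 kcal/mol: the second counts as about the same as in the gas phase. The conductor-like model and SMD lie within 0.5 kcal/mol of each other in the barrier, for each solvent. Charges are IAO charges. As drawn, the labelled atoms are the silicon Si8 and the five ring carbons C1, C2, C3, C6 and C7; at them Si8-C3 forms, Si8-C2 breaks, C2-C1 rises to a double bond, C6-C7 rises to a double bond, C3-C6 drops to a single bond and C7-C1 drops to a single bond. At the transition state the labelled atoms bear about as much charge, signs aside, as at the reactant end of the path. Of every 100 steps computed alike whose labelled atoms bear about as much charge, signs aside, at the transition state, acetonitrile in the conductor-like model lowers the barrier in 48, leaves it about the same in 35 and raises it in 17: this step is one of the 17 with the higher barrier; in SMD acetonitrile raises this step's barrier.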